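As drawn in `CO[c:4]1[cH:2][cH:6][cH:1]c(=O)[o:3]1.CO[C:7]#[C:5]C>>CO[C@:4]12[CH:2]=[CH:6][C@H:1](C(=O)[O:3]1)[C:5](C)=[C:7]2OC`, a methoxy group sits on C4 of the pyrone, and the ring oxygen O3 is bonded to the same carbon, which carries no hydrogen. C1, at the other end of the four-carbon stretch C4, C2, C6, C1, carries one hydrogen and stands next to the ring carbonyl carbon. C2 and C6, the two carbons between them, carry one hydrogen each. On the alkyne, C7 bears a second methoxy group and C5 bears a methyl group, and neither of these carbons carries a hydrogen.

The step drawn here, read from left to right, is a Diels-Alder reaction of a 2-pyrone with an alkyne.

The pyrone `CO[c:4]1[cH:2][cH:6][cH:1]c(=O)[o:3]1` is a six-membered ring of five carbons and one oxygen, with a carbonyl oxygen outside the ring. The alkyne `CC#COC` is an open chain. Written with localised bonds, the pyrone has double bonds at C2-C4 and C1-C6 and a single bond at C2-C6.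

Two bonds form in this step, and none breaks. The new bond C4-C7 joins the two carbons that bear methoxy groups. The new bond C1-C5 joins the hydrogen-bearing ring carbon to the alkyne carbon with the methyl group. In the same step, C2-C4 drops to a single bond, C1-C6 drops to a single bond, and C2-C6 rises to a double bond. C5-C7, drawn triple in the alkyne, is drawn double in the product `CO[C:7]1=[C:5](C)[C@@H:1]2[CH:6]=[CH:2][C@@:4]1(OC)[O:3]C2=O`. C4-O3 is drawn as a single bond on both sides.

In the product, C4 is bonded to O3, C2, C7 and the oxygen of its methoxy group. C1 is bonded to its hydrogen, the carbonyl carbon, C6 and C5. A carbon ring runs through C1, C6, C2, C4, C7 and C5, with double bonds at C2-C6 and C5-C7. The carbonyl carbon and O3 span C1 and C4 as a lactone bridge, which makes the product bicyclic. The methyl group on C5, both methoxy groups and the hydrogens on C1, C2 and C6 all stay in place.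

How far a bond has come means the share that it has made of its change in Wiberg bond order between the path's two ends; energies are electronic, at B3LYP-D3(BJ)/def2-SVP, in the gas phase, counted from the complex of the two partners. 28.9 kcal/mol up to the saddle point, -25.7 kcal/mol from end to end of the path. At the saddle point C1-C5 measures 2.29 Å (bond order 0.29) and C4-C7 measures 2.18 Å (bond order 0.32). There the two forming bonds have come 33% of their way on the mean; in its class, 157 steps computed alike, the median is 33% and eight of ten lie between 31% and 35%: this step lies inside that span. Of these steps the half with a reaction energy of -31.9 kcal/mol or under has its saddle points at a median of 32%, the other half at 34%: in this class the bonds have come less far at the saddle points of the more downhill steps; this step is of the less downhill half. Its class beside two others computed alike, in the order of their median reaction energies; each gives that median and the median of how far the bonds have come at the saddle points: 95 steps of the kind a 1,5-electrocyclisation of a C-vinyl azomethine ylide: -40.9 kcal/mol, 31%; this step's own class, 157 steps: -31.9 kcal/mol, 33%; 65 steps of the kind a sulfoxide syn elimination: +1.2 kcal/mol, 50%. Within 2 points of the median of this step's class: there lie eight of ten or more of its steps, and so much a next step of the class has to allow for; less far the more downhill that next step is. At the more reliable ωB97M-V/def2-TZVP the median reaction energy for the sulfoxide syn elimination would be about +10 kcal/mol in place of +1.2 kcal/mol.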